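Which bonds have to be made and broken in `NC(=O)[N:6]=[O:1].[OH2:3]>>NC(=O)[N:6]([OH:1])[OH:3]`? Look at the labels with me. N6-O3 forms, O1-H3 forms, O3-H3 breaks, and N6-O1 drops to a single bond. H3 passes from O3 to O1. That makes two bonds formed and one broken, and you can read all of this straight off the drawing. What stays untouched? The carbonyl carbon with its amino group stands on N6 in both structures. The product carries two hydroxyl groups on N6, one holding O1 and H3, the other holding O3.

Where do the geometries come from? The saddle point and the minima on both sides were optimised at B3LYP-D3(BJ)/def2-SVP. At the saddle point the reacting atoms N6, O1, H3 and O3 form a ring of four atoms. Two questions are open now, and I want you to keep them in mind. How high is the barrier? And how far does that number differ from one level to another?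

Before any number, one convention: the level is B3LYP-D3(BJ)/def2-SVP in the gas phase and the energies are given in electronic energy, unless something else is named; a barrier is counted from the separated molecules. So how high is it? The climb to the saddle point comes to a 37.5 kcal/mol barrier in electronic energy above the separated molecules at B3LYP-D3(BJ)/def2-SVP in the gas phase.

Now keep that set of structures and take single points at other levels. What does the next level give you? You get a 39.9 kcal/mol barrier in electronic energy above the separated molecules at B3LYP/def2-SVP//B3LYP-D3(BJ)/def2-SVP in the gas phase. And the last single point? There you get a 42.3 kcal/mol barrier in electronic energy above the separated molecules at ωB97M-V/def2-TZVP//B3LYP-D3(BJ)/def2-SVP in the gas phase.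

Now set these single points beside the level at which those geometries were optimised. How large is each gap, in the order you have just met? Set against B3LYP-D3(BJ)/def2-SVP, B3LYP/def2-SVP//B3LYP-D3(BJ)/def2-SVP raises the barrier, counted from the separated molecules, by 2.3 kcal/mol, both in electronic energy in the gas phase. For the final single point, set against B3LYP-D3(BJ)/def2-SVP, ωB97M-V/def2-TZVP//B3LYP-D3(BJ)/def2-SVP raises the barrier, counted from the separated molecules, by 4.8 kcal/mol, both in electronic energy in the gas phase.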